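Notes on one step, drawn as `COC(=O)[C:5](C)=[N+:7]=[N-:2].C[CH:1]=[S:8]>>COC(=O)[C@:5]1(C)[N:7]=[N:2][C@@H:1](C)[S:8]1`.

Two bonds form, C5-S8 and N2-C1. C5-N7 drops to a single bond, and S8-C1 drops to a single bond. The ring that closes holds five atoms: C5, N7, N2, C1 and S8. C5 keeps its methyl and ester groups, and C1 keeps its methyl group and its hydrogen.

As drawn, from left to right, this step is a 1,3-dipolar cycloaddition of a diazo compound to a thiocarbonyl group.

The saddle point on this path is s-trans: the carbonyl oxygen of the ester stands on the side of its bond to C5 away from the double bond C5-N7.

What do I write down when somebody asks for the barrier of this step? How high does that one saddle point stand in each kind of energy? How far apart do those numbers lie? And where does the step end, relative to its start?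

One saddle point, several numbers, all correct. The convention goes down in these notes straight away: unless something else is named, barriers are counted from the separated molecules and given in electronic energy, in the gas phase, at ωB97M-V/def2-TZVP//B3LYP-D3(BJ)/def2-SVP.

The calculation gives a barrier of 5.2 kcal/mol in electronic energy above the separated molecules at ωB97M-V/def2-TZVP//B3LYP-D3(BJ)/def2-SVP in the gas phase. That is my starting entry.

Along the list of energy kinds, the next entry is a barrier of 6.7 kcal/mol in electronic energy with zero-point energy above the separated molecules at ωB97M-V/def2-TZVP//B3LYP-D3(BJ)/def2-SVP in the gas phase. The matching shift goes beside it: at B3LYP-D3(BJ)/def2-SVP in the gas phase, electronic energy with zero-point energy in place of electronic energy raises the barrier, counted from the separated molecules, by 1.5 kcal/mol.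

My entry after that is a barrier of 6.0 kcal/mol in enthalpy above the separated molecules at ωB97M-V/def2-TZVP//B3LYP-D3(BJ)/def2-SVP in the gas phase. For this pair, at B3LYP-D3(BJ)/def2-SVP in the gas phase, enthalpy in place of electronic energy moves the barrier, counted from the separated molecules, by 0.8 kcal/mol: the two values count as about the same.

The quantity of activation behind the remaining entries is the difference between the saddle point and the reactants at a given temperature and standard state, and it is what fixes the rate constant in transition state theory.

For this step the calculation has a barrier of 19.9 kcal/mol in free energy (harmonic, 1 atm) above the separated molecules at ωB97M-V/def2-TZVP//B3LYP-D3(BJ)/def2-SVP in the gas phase. The note on the shift reads the same way as before: at B3LYP-D3(BJ)/def2-SVP in the gas phase, free energy (harmonic, 1 atm) in place of electronic energy raises the barrier, counted from the separated molecules, by 14.7 kcal/mol.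

Changing the treatment of the low modes brings a barrier of 20.2 kcal/mol in free energy (low modes after Grimme, 1 atm) above the separated molecules at ωB97M-V/def2-TZVP//B3LYP-D3(BJ)/def2-SVP in the gas phase.

Changing the standard state on the harmonic entry brings a barrier of 18.0 kcal/mol in free energy (harmonic, 1 M) above the separated molecules at ωB97M-V/def2-TZVP//B3LYP-D3(BJ)/def2-SVP in the gas phase.

With both changes in place, the entry is a barrier of 18.3 kcal/mol in free energy (low modes after Grimme, 1 M) above the separated molecules at ωB97M-V/def2-TZVP//B3LYP-D3(BJ)/def2-SVP in the gas phase. Against the starting kind of energy, at B3LYP-D3(BJ)/def2-SVP in the gas phase, free energy (low modes after Grimme, 1 M) in place of electronic energy raises the barrier, counted from the separated molecules, by 13.1 kcal/mol.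

Where does the step lead?

The step shows a -28.0 kcal/mol reaction energy in electronic energy between the minima at the two ends of the path at ωB97M-V/def2-TZVP//B3LYP-D3(BJ)/def2-SVP in the gas phase.

The path also shows a -19.0 kcal/mol reaction energy in electronic energy between the minima at the two ends of the path at B3LYP-D3(BJ)/def2-SVP in the gas phase.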